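In `CC[c:4]1[n:5][s:2][c:6](=O)[o:7]1>>CC[C:4]#[N+:5][S-:2].O=[C:6]=[O:7]` two bonds have to break, C4-O7 and S2-C6. C6-O7 rises to a double bond. C4-N5 is drawn as a triple bond on the product side. The ring has five atoms, and it opens into two pieces: carbon dioxide and a chain of carbon, nitrogen and sulfur that keeps the group.

That is the ethyl member, with the ring `CC[c:4]1[n:5][s:2][c:6](=O)[o:7]1`. The other member is `O=[c:6]1[o:7][c:4](-c2ccc(Cl)cc2)[n:5][s:2]1`. One thing changes: ethyl gives way to 4-chlorophenyl. C4 carries this group directly, and the bond C4-O7 is lost at that same atom. The change sits on a reacting atom itself.

I have four questions. What does the swap do to the barrier? Which breaking bond has come further in each member? Does any atom carry a different charge at the saddle point? Where does each member end up? I take them one at a time.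

I start with the height, and I fix the ground: barriers are counted from the reactant at its lowest located minimum; unless something else is named they are given in electronic energy, in the gas phase, at ωB97M-V/def2-TZVP//B3LYP-D3(BJ)/def2-SVP. Read across the pair, going from the 4-chlorophenyl member to the ethyl member lowers the barrier in electronic energy above the reactant at its lowest located minimum at ωB97M-V/def2-TZVP//B3LYP-D3(BJ)/def2-SVP in the gas phase by 3.0 kcal/mol, from 42.0 kcal/mol to 39.0 kcal/mol.

I commit to that and turn to the inside of each transition state, with the terms fixed: the charges are IAO charges and the bond orders are of Wiberg's kind, in the IAO basis, at B3LYP-D3(BJ)/def2-SVP.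

The group stands on C4. The bond to ask about is C4-O7, set against S2-C6. Which one has moved further in the ethyl member? In the optimised structure, C4-O7 is further along than S2-C6 at the transition state of the ethyl member. I put the same question to the 4-chlorophenyl member. C4-O7 is further along than S2-C6 at the transition state of the 4-chlorophenyl member. Where do these saddle points stand on the path? The transition state is late in both members.

Now I sweep across several measures at once: the two members are about the same in the mean share of their change in bond order that the two breaking bonds have made, the charge on C4, the charge on C6, the charge on O7 and the synchronicity, all at the transition state.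

That leaves S2. S2 carries the formal negative charge in the drawn product, and it sits at one end of the breaking bond S2-C6. What charge does it hold at each saddle point? The charge on S2 at the transition state of the 4-chlorophenyl member, 0.11 e, is more positive than that at the transition state of the ethyl member, 0.08 e.

I write that down and go to the end of the step. The products are `CCC#[N+][S-]` with carbon dioxide for the ethyl member, and `[S-][N+]#Cc1ccc(Cl)cc1` with carbon dioxide for the 4-chlorophenyl member. How do the two reaction energies stand? Side by side, the reaction energy in electronic energy between the separate, relaxed molecules of the two sides at ωB97M-V/def2-TZVP//B3LYP-D3(BJ)/def2-SVP in the gas phase for the 4-chlorophenyl member, 22.3 kcal/mol, and that for the ethyl member, 21.6 kcal/mol, are about the same.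

I set another pair of barriers beside those from the start. The barrier in electronic energy above the reactant at its lowest located minimum at B3LYP-D3(BJ)/def2-SVP in the gas phase for the ethyl member, 32.6 kcal/mol, is lower than that for the 4-chlorophenyl member, 34.2 kcal/mol.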